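`CCO[C@@H:2]([CH:4]=[CH2:3])[O:5][C:6](C(F)(F)F)=[NH:8]`

Let us begin with what sits on the drawing. C2 carries an ethoxy group and is joined to C4, and C4 is double-bonded to the methylene end C3. O5 links C2 to C6, and C6 bears the trifluoromethyl group and the double-bonded N8.

We write the step out in full: `CCO[C@@H:2]([CH:4]=[CH2:3])[O:5][C:6](C(F)(F)F)=[NH:8]>>CCO/[CH:2]=[CH:4]\[CH2:3][NH:8][C:6](C(F)(F)F)=[O:5]`.

The step drawn here, read from left to right, is a [3,3]-sigmatropic rearrangement of an allylic imidate to an amide (the Overman type).

Reading the two sides against each other, N8-C3 forms and O5-C2 breaks. C6-O5 rises to a double bond and N8-C6 drops to a single bond. C2-C4 rises to a double bond and C4-C3 drops to a single bond.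

What would someone expect with only these structures in hand? The forecaster reasoned that positive charge developing at C2 would spread onto the ethoxy oxygen as O5-C2 stretched. It expected the trifluoromethyl group to make the imidate oxygen a better leaving group. The forecaster concluded that O5-C2 would break ahead of N8-C3 forming. The forecaster expected no intermediate, only a single transition state on a path in one stage. The forecaster pictured O5-C2 stretched and the new alkene and amide undeveloped at that transition state, and it judged the transition state central. The forecaster reasoned that the drive from imidate to amide and the ethoxy group should pull the barrier below that of a simple allylic imidate.

Now we walk the path from the reactant end. What follows is electronic energy at B3LYP-D3(BJ)/def2-SVP in the gas phase, with each barrier counted from the minimum at the reactant end of the path, wherever nothing else is named. Bond orders are Wiberg bond orders in the IAO basis and charges are IAO charges.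

We fix our eyes on N8-C3 and O5-C2: 3% of the way along the stretch of the path in which the bonds change, the electronic energy at B3LYP-D3(BJ)/def2-SVP in the gas phase lies 10.5 kcal/mol above the minimum at the reactant end of the path; N8-C3 measures 2.75 Å (bond order 0.02), O5-C2 measures 1.57 Å (0.74).

Where does the transition state lie? The transition state comes at 44% of the stretch of the path in which the bonds change. There the six atoms N8, C6, O5, C2, C4 and C3 form a ring, a chair. As for how far the bonds have come, the blind forecast that the transition state would be central holds: at the transition state the two forming and breaking bonds stand, on average, at 47% of their change in bond order; under 40% counts as early and over 60% as late, so it is central; the per cent of the stretch measures something else, the place on the way.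

Do N8-C3 and O5-C2 change together or one after the other? The blind forecast that O5-C2 would change before N8-C3 along the path holds: along the path O5-C2 changes before N8-C3. In the calculation, O5-C2 reaches half of its change at 27% of the stretch of the path in which the bonds change, and N8-C3 reaches half of its change at 66% of that stretch. The blind forecast that the path would run in one stage holds: the path runs in one stage.

How high does the path climb? The climb comes out as a barrier of 26.4 kcal/mol above the minimum at the reactant end of the path, in electronic energy at ωB97M-V/def2-TZVP//B3LYP-D3(BJ)/def2-SVP in the gas phase. Next to it stands a barrier of 20.9 kcal/mol above the minimum at the reactant end of the path, in electronic energy at B3LYP-D3(BJ)/def2-SVP in the gas phase. The blind forecast of 22.0 kcal/mol for the barrier in electronic energy above the minimum at the reactant end of the path at B3LYP-D3(BJ)/def2-SVP in the gas phase was 1.1 kcal/mol too high, which counts as a hit.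

Now to N8-C3 and O5-C2 once more: 74% of the way along the stretch of the path in which the bonds change, the electronic energy at B3LYP-D3(BJ)/def2-SVP in the gas phase lies 13.4 kcal/mol above the minimum at the reactant end of the path; N8-C3 measures 1.94 Å (bond order 0.60), O5-C2 measures 2.39 Å (0.07).

At 74% of that stretch the path is not yet at its end: the energy there lies 36.6 kcal/mol above the minimum at the product end of the path. The calculation gives a reaction energy of -23.2 kcal/mol between the minima at the two ends of the path, in electronic energy at B3LYP-D3(BJ)/def2-SVP in the gas phase.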